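Before trusting any account of this cycloaddition, I want to know what the drawing alone tells me. The ylide `C/[N+:7]([CH2-:2])=[CH:6]/C#N` has a positively charged nitrogen, N7, carrying a methyl group. On one side of N7 sits C2, a bare methylene end with the formal negative charge. On the other side sits C6, which carries one hydrogen and a cyano group. The partner `C/[CH:3]=[CH:5]/C=O` is an alkene with C3 bearing a methyl group and C5 bearing the aldehyde group. In the product `C[N:7]1[CH2:2][C@@H:5](C=O)[C@H:3](C)[C@@H:6]1C#N` the five atoms N7, C2, C5, C3 and C6 make up a saturated ring.

The drawn structures fix the bookkeeping. C6-C3 forms, joining the carbon with the cyano group to the carbon with the methyl group. C2-C5 forms, joining the methylene end to the carbon next to the aldehyde. C3-C5 drops to a single bond, and so does N7-C6. The saddle point located by the calculation has the endo shape, with the enal s-cis.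

What the drawing leaves open is the following. Do the two new bonds change as a pair or in sequence? Where on the path does the transition state lie? How high is it?

None of these can be taken up until the terms are fixed. For the bonds, charges are IAO charges and bond orders are Wiberg bond orders in the IAO basis. For the energies, energies are given in electronic energy at B3LYP-D3(BJ)/def2-SVP in the gas phase, unless something else is named, and a barrier is counted from the complex of the two partners.

The place to look is the top of the energy profile, and there the two carbon-carbon gaps are what I want to see: 34% into the stretch of the path in which the bonds change, the electronic energy at B3LYP-D3(BJ)/def2-SVP in the gas phase stands at 3.9 kcal/mol above the complex of the two partners; C6-C3 is 2.27 Å long (bond order 0.34), C2-C5 is 2.53 Å long (0.20). As for the location of the saddle point, the transition state lies at 34% of the stretch of the path in which the bonds change.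

How high is the climb, then? The path's own level yields a barrier in electronic energy above the complex of the two partners at B3LYP-D3(BJ)/def2-SVP in the gas phase that comes to 3.9 kcal/mol. A sceptic asks for a second opinion on the same geometry, and a single-point calculation returns a barrier in electronic energy above the complex of the two partners at ωB97M-V/def2-TZVP//B3LYP-D3(BJ)/def2-SVP in the gas phase that comes to 4.4 kcal/mol.

One point cannot tell me how the ring is completed. The next thing to inspect is the product end of the path, again with an eye on both new bonds and on the energy: 96% into the stretch of the path in which the bonds change, the electronic energy at B3LYP-D3(BJ)/def2-SVP in the gas phase stands at 29.2 kcal/mol below the complex of the two partners; C6-C3 is 1.60 Å long (bond order 0.92), C2-C5 is 1.75 Å long (0.84).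

There remains the question of sequence, which needs the whole course of each bond and not single snapshots. Is there a pause on the way, some stop between the two closures? On this, the path has a single stage. For each bond I then ask where its change reaches the midpoint. For the bond at the cyano-bearing carbon, C6-C3 reaches half of its change at 46% of the stretch of the path in which the bonds change. For the bond at the methylene end, C2-C5 reaches half of its change at 62% of that stretch. On the order itself the verdict of the computed bond orders is that along the path C6-C3 changes before C2-C5.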